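`N#C/[CH:3]=[CH:8]/Cl.FC(F)(F)[C:6](=[O:2])[O:9][OH:10]>>N#C[C@@H:3]1[C@@H:8](Cl)[O:10]1.FC(F)(F)[C:6]([OH:2])=[O:9]`

`N#C/[CH:3]=[CH:8]/Cl.C[C:6](=[O:2])[O:9][OH:10]>>N#C[C@@H:3]1[C@@H:8](Cl)[O:10]1.C[C:6]([OH:2])=[O:9]`

The pair shown is made of two reactions of a single class: each time, from left to right as drawn, an epoxidation of an alkene by a peracid (the Prilezhaev reaction).

One change between the two: the trifluoromethyl member has a trifluoromethyl group on C6, and the methyl member has a methyl group there. Left-hand side, for both members: the alkene, with a double bond between C3 and C8, a cyano group on C3 and chlorine on C8, plus the peracid. In the peracid, C6 carries O2 as its carbonyl oxygen and O9 by a single bond; O9 is bonded to O10, and O10 holds H10. Right-hand side, for both members: the epoxide, a ring of C3, C8 and O10, plus the carboxylic acid, where the former H10 sits on O2. New on the right: C3-O10, C8-O10 and H10-O2. Gone from the left: O10-H10 and O10-O9. C3-C8 drops to a single bond. O9-C6 rises to a double bond, and C6-O2 drops to a single bond. The changed group sits directly on C6, an atom whose bonds change, and C6 is next to O2 and O9. On the right-hand side the group belongs to the acid, and the epoxide carries neither group.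

Only the level changes; the reaction energies stay electronic and in the gas phase; lower means more negative or less positive, and a lower member is named only where the two differ by more than 1.0 kcal/mol; structures are not part of the comparison: reactants and products are those optimised at B3LYP-D3(BJ)/def2-SVP for both levels; either member's reaction energy is a difference between the separate, relaxed molecules of the two sides: right-hand side less left-hand side.

The trifluoromethyl member's reaction energy at B3LYP-D3(BJ)/def2-SVP amounts to -46.0 kcal/mol, the methyl member's to -42.5 kcal/mol: the trifluoromethyl member is lower in reaction energy by 3.5 kcal/mol.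

At ωB97M-V/def2-TZVP the trifluoromethyl member shows a reaction energy of -48.5 kcal/mol, the methyl member one of -45.1 kcal/mol; the difference comes to 3.4 kcal/mol, and the lower value belongs to the trifluoromethyl member.

The methyl member's reaction energy less the trifluoromethyl member's equals the energy of an exchange on paper, in which the methyl member's reaction runs forwards and the trifluoromethyl member's backwards.

The shifts from B3LYP-D3(BJ)/def2-SVP to ωB97M-V/def2-TZVP are -2.5 kcal/mol (the trifluoromethyl member) and -2.6 kcal/mol (the methyl member); the difference was +3.5 kcal/mol and becomes +3.4 kcal/mol: a change of 0.1 kcal/mol.

From 492 reactions of this class 756 pairs were formed and counted: one reaction energy shifts by 1.8 kcal/mol and a pair's difference by 0.2 kcal/mol (median sizes); in eight pairs out of ten the difference changes by 0.5 kcal/mol at most; of 418 pairs with a lower member at B3LYP-D3(BJ)/def2-SVP, that member is still the lower at ωB97M-V/def2-TZVP in 390, the other one in none, and the call is too close in 28; the pairs counted for the class include this pair.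

For a pair of the class that was not counted, take the difference at ωB97M-V/def2-TZVP to be its value at B3LYP-D3(BJ)/def2-SVP: within 0.5 kcal/mol of that value eight times out of ten; of the 418 ranked pairs the ranking survives in 390; a difference changes by 0.2 kcal/mol in the median, a reaction energy on its own shifts by 1.8 kcal/mol: at least twice as much; what is measured is the change of level, not the error of either level.

Carried over unchanged, this pair's difference would be off by 0.1 kcal/mol, within the 0.5 kcal/mol allowed; the ranking is the same both times: the trifluoromethyl member lies lower at B3LYP-D3(BJ)/def2-SVP and at ωB97M-V/def2-TZVP.

How often such an estimate holds was counted on some computed cases of the class; for further cases it may hold less often.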